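The starting material `[CH2:1]=[CH:11][CH2:7][O:2][c:3]1cc[cH:9][c:8](C2CC2)[cH:6]1` is an allyl ether of a benzene ring. The ether oxygen O2 sits on ring carbon C3 and carries the allyl chain through the methylene C7, which runs on through C11 to the terminal methylene C1. Next to C3 in the ring is C6, which bears a hydrogen. On the other side of C6 is C8, and C8 carries a cyclopropyl group. The reacting ring carbon is therefore flanked by the ether carbon and by the cyclopropyl carbon. In the product `[CH2:7]=[CH:11][CH2:1][C@H:6]1[C:3](=[O:2])C=C[CH:9]=[C:8]1C1CC1` the allyl group hangs on C6 through C1, and O2 belongs to a ketone. Written with labels, the step is `c1c[cH:9][c:8](C2CC2)[cH:6][c:3]1[O:2][CH2:7][CH:11]=[CH2:1]>>C1=C[CH:9]=[C:8](C2CC2)[C@@H:6]([CH2:1][CH:11]=[CH2:7])[C:3]1=[O:2]`. C6-C1 forms and O2-C7 breaks. C3-O2 rises to a double bond, and so does C7-C11. C11-C1 drops to a single bond. Six of the labelled atoms make up a ring at the transition state, in the boat shape.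

What would one say from the drawings alone? The forecaster reasoned that the cyclopropyl group stands outside the reacting ring of atoms and should leave the nature of the step unchanged. It reasoned that a boat arrangement is more eclipsed and overlaps less well, so the barrier should come out above that of a chair. The forecaster thought that the carbon-oxygen bond is weak and would stretch before the new carbon-carbon bond develops. It reasoned that this new bond has to be made to a ring carbon that still belongs to the intact benzene ring. The forecaster judged that a product with a broken-up benzene ring should pull the transition state toward the product side, but that the ring character remaining there would leave it central. One transition state with no intermediate was expected, so the path should run in a single sweep.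

Now the path itself. Two conventions come before the numbers: energies are given in electronic energy at B3LYP-D3(BJ)/def2-SVP in the gas phase, unless something else is named, and a barrier is counted from the minimum at the reactant end of the path. In addition, by bond order is meant the Wiberg bond order in the IAO basis, by charge the IAO charge.

The place to look is the pair of bonds at the two ends of the allyl chain, where C7 leaves O2 and C1 meets C6. Close to the top of the hill, 51% into the stretch of the path in which the bonds change, the electronic energy at B3LYP-D3(BJ)/def2-SVP in the gas phase stands at 36.7 kcal/mol above the minimum at the reactant end of the path; C6-C1 is 2.31 Å long (bond order 0.30), O2-C7 is 2.14 Å long (0.31). The top itself is found as a barrier of 36.8 kcal/mol in electronic energy above the minimum at the reactant end of the path at B3LYP-D3(BJ)/def2-SVP in the gas phase. A single-point energy on the same geometry yields a barrier of 43.8 kcal/mol in electronic energy above the minimum at the reactant end of the path at ωB97M-V/def2-TZVP//B3LYP-D3(BJ)/def2-SVP in the gas phase. On the height of the hill, the blind forecast of 36.0 kcal/mol for the barrier in electronic energy above the minimum at the reactant end of the path at B3LYP-D3(BJ)/def2-SVP in the gas phase was 0.8 kcal/mol too low, which counts as a hit.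

Where does the top stand among the bond changes? The blind forecast that the transition state would be central holds: judged by how far the bond changes have come, the transition state is central.

Past the top, the same two bonds are worth a second look on the way to the dienone. There, 74% into the stretch of the path in which the bonds change, the electronic energy at B3LYP-D3(BJ)/def2-SVP in the gas phase stands at 33.8 kcal/mol above the minimum at the reactant end of the path; C6-C1 is 2.03 Å long (bond order 0.59), O2-C7 is 2.36 Å long (0.11).

Which of the two bonds moves ahead of the other? As to the sequence, the blind forecast that O2-C7 would change before C6-C1 along the path holds: along the path C6-C1 lags behind O2-C7.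

That leaves the outline of the whole path from ether to dienone: the forecast that the path would run in one stage holds: the path runs in one stage.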